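Question: for `O=[C:2]1[CH:5]=[C:6](F)[C@H:8]1Cl>>O=[C:2]=[CH:5]/[C:6](F)=[CH:8]/Cl`, which bonds change between the labelled atoms, and what barrier does the calculation find for this step?

On the reacting atoms as drawn, C2 carries the carbonyl oxygen, C5 carries one hydrogen, C6 carries fluorine, and C8 carries chlorine and one hydrogen. As drawn, from left to right, this step is an electrocyclic ring opening of a cyclobutenone to a vinylketene.

The reactant `O=[C:2]1[CH:5]=[C:6](F)[C@H:8]1Cl` is a four-membered carbon ring whose atoms run C2, C5, C6, C8 and back to C2. All four ring bonds take part in the change. C5-C6 is the one carbon-carbon double bond, and the other three ring bonds are drawn single. The carbonyl carbon C2 is joined on one side to the alkene carbon C5 and on the other to C8. C8 is the saturated ring carbon and the stereocentre of the molecule, and it links C2 to the fluorine-bearing C6. The two halogens therefore stand on neighbouring ring atoms, C6 and C8.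

From left to right, C2-C8 breaks, and it is the one bond that breaks. C2-C5 rises to a double bond, C6-C8 rises to a double bond, and C5-C6 drops to a single bond. The carbon-oxygen bond and the bonds to fluorine and chlorine are drawn alike on both sides, and reactant and product are isomers.

The product `O=[C:2]=[CH:5]/[C:6](F)=[CH:8]/Cl` is an open chain. New in it are the ketene unit, where C2 bears the oxygen and C5 through two double bonds, and the double bond C6-C8, which joins the fluorine-bearing C6 to C8, now bearing chlorine and one hydrogen. As drawn, that double bond has C5 and the chlorine on opposite sides.

Counted from the reactant at its lowest located minimum; in this class one molecule passes through the saddle point; all at B3LYP-D3(BJ)/def2-SVP, geometries and harmonic frequencies too, as an ideal gas at 298.15 K and 1 atm. From electronic to Gibbs free energy a barrier adds three changes: zero-point energy, thermal enthalpy, and entropy times minus the temperature. In electronic energy 19.8 kcal/mol, in free energy 18.2 kcal/mol: this reaction's correction comes to -1.6 kcal/mol. By itself the entropy term is -0.1 kcal/mol: on one molecule's way to the saddle point, translation and nearly all rotation stay as they were. Over 606 counted reactions of the class: a median of -1.8 kcal/mol, -2.4 kcal/mol to -1.3 kcal/mol for four in five; here it lies inside that range. Among these reactions a correction of -1.8 kcal/mol brought the electronic barrier to the one in free energy, within a margin of 0.6 kcal/mol, in at least four cases in five. Here: 18.0 kcal/mol with the median correction, 18.2 kcal/mol by the calculation: 0.2 kcal/mol apart, inside the margin.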